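`N=[C:8](N)[NH2:2].[H]/[N:4]=[CH:3]/C(C)(C)C`

The ring of four atoms at the saddle point takes in N2, C3, N4 and C8 of this reaction: `N=[C:8](N)[NH2:2].[H]/[N:4]=[CH:3]/C(C)(C)C>>[H]/N=[C:8](\N)[NH:4][CH:3](C(C)(C)C)[NH2:2]`. Two carbon-nitrogen bonds form, a carbon-nitrogen bond breaks and a carbon-nitrogen double bond becomes a single bond: this pattern the step shares with the other members of its class, steps that start from two molecules, all from a public data set, all recomputed at one level. For the class it counts which bonds change and which of them share an atom, nothing else in the molecules; no member has more than 10 non-hydrogen atoms.

Reading the drawing, the left-hand molecule is guanidine. Its central carbon, C8, bears three nitrogens: N2 as an amino group with two hydrogens, a second amino group with no label, and an unlabelled imino nitrogen joined to C8 by the double bond. The right-hand molecule is an imine. Its carbon, C3, bears one hydrogen and a tert-butyl group and is doubly bonded to N4, and N4 bears one hydrogen. Both molecules are drawn neutral.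

N2 is the atom that changes partners: C8-N2 breaks and C3-N2 forms, which puts this amino group on the imine carbon. N4 takes up the place that N2 gives up on the guanidine carbon, as N4-C8 forms. C3-N4 drops to a single bond.

In the product, C3 bears N2, N4, a hydrogen and the tert-butyl group, all through single bonds. N4 now links C3 and C8 and bears one hydrogen. C8 again bears three nitrogens, with N4 in the place of N2, and the two starting carbons are joined through that one nitrogen.

The two barriers told here count from the separated molecules; in this class two molecules meet at the saddle point; all at B3LYP-D3(BJ)/def2-SVP in the gas phase, the geometries and harmonic frequencies too. A barrier with zero-point energy is the electronic barrier plus the change in the energy that vibrations retain at absolute zero. In electronic energy the barrier is 43.5 kcal/mol, with zero-point energy 45.1 kcal/mol: this step's correction comes to +1.6 kcal/mol. Counted over 102 of the class's steps, the correction has a median of +1.2 kcal/mol; the middle four fifths reach from +0.1 kcal/mol to +1.9 kcal/mol; the step told here lies inside that range. To estimate a further step of this class, add 1.2 kcal/mol to its electronic barrier and expect to be within 1.1 kcal/mol, as for at least four in five counted steps. On this step the rule predicts 44.7 kcal/mol, the calculation finds 45.1 kcal/mol, 0.4 kcal/mol away, inside the margin.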